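What does the barrier of this step come to in two kinds of calculation, and what do I allow for on a next step of its kind?

Let us read the drawing: `C=[CH:7][CH:8]=O.C[CH:4](C)C>>C[C:4](C)(C)[CH:8]=O.C=[CH2:7]`. In acrolein, `C=[CH:7][CH:8]=O`, C8 is the aldehyde carbon, bearing the oxygen and one hydrogen, and its neighbour C7 bears one hydrogen and the methylene end of the vinyl group. In isobutane, `C[CH:4](C)C`, C4 is the central carbon, bearing three methyl groups and H4. Sorted by what happens to the bonds, this step stands with steps that start from two molecules, from a public data set, recomputed alike, in which likewise a carbon-carbon bond forms, a carbon-hydrogen bond forms, a carbon-carbon bond breaks and a carbon-hydrogen bond breaks. The sorting looks at the changing bonds and at which of them share an atom, at nothing beyond in the molecules; the members hold up to 10 non-hydrogen atoms.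

Two bonds break. The C8-C7 bond is lost from acrolein, which parts the aldehyde carbon from the vinyl group, and the C4-H4 bond breaks in isobutane. At the saddle point the reacting atoms C4, H4, C7 and C8 form a ring of four atoms. New in the products are two bonds. The C4-C8 bond forms and gives pivalaldehyde, `C[C:4](C)(C)[CH:8]=O`, in which C4 now bears C8 in place of H4. The H4-C7 bond forms and gives ethene, `C=[CH2:7]`, in which C7 now bears the former H4 in place of C8.

Both barriers are electronic energies in the gas phase, counted from the separated molecules, on geometries from B3LYP-D3(BJ)/def2-SVP. This step's barrier reads 80.2 kcal/mol at M06-2X/def2-TZVP and 82.0 kcal/mol at ωB97M-V/def2-TZVP, a move by +1.8 kcal/mol. The class's own record, 86 steps computed alike: a median move of +1.5 kcal/mol, eight of ten from +0.8 kcal/mol to +1.9 kcal/mol: this step lies inside that span. The barrier at ωB97M-V/def2-TZVP of a next step computed alike is estimated by its barrier at M06-2X/def2-TZVP with the class's median added, give or take 0.7 kcal/mol: the sum lay that near in eight of ten or more of the steps counted. Taken as it is, this step's barrier at M06-2X/def2-TZVP misses the one at ωB97M-V/def2-TZVP by 1.8 kcal/mol; with the median added the sum reads 81.7 kcal/mol and misses by 0.3 kcal/mol: within the allowance. This step belongs to the 86 steps counted.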